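Picture the forecaster's first thought on seeing `CC(=O)[C@@H](C)C#N` next to `[C-]#[N+]O/C(C)=C\C`: the forecaster reasoned that the cyano group would travel from carbon to oxygen across a three-atom unit. You can read the bookkeeping straight off the labelled reaction, `C[C:9](=[O:5])[C@@H:1](C)[C:2]#[N:8]>>C/[C:9]([O:5][N+:8]#[C-:2])=[CH:1]/C`. The cyano carbon C2 is bonded to C1, and C1 is bonded to the carbonyl carbon C9, which carries O5. In the product the cyano group hangs on oxygen through its nitrogen. So C1-C2 breaks, N8-O5 forms, C1-C9 rises to a double bond and C9-O5 drops to a single bond. Count the reacting atoms around the loop, C1, C2, N8, O5 and C9, and you have a ring of five atoms at the transition state.

How did the forecaster get from there to its guesses? The forecaster pictured the migrating fragment passing over the C1, C9, O5 unit, and it expected both partial bonds to be weak at once. The forecaster thought that the two methyl groups would help the developing enol framework. It also reasoned that the cyano group could leave as a fairly stable fragment. Against that, the forecaster judged the product arrangement on oxygen to be a poor one. On those grounds it expected a climb to the saddle point that would be costly, and it expected the saddle point to lie toward the product side. The forecaster reasoned that C1-C2 should be stretched beyond its normal length there, and that N8-O5 should still be longer than in the product.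

Now the calculation. Where do the two bonds stand? Start with the carbon-carbon bond, for which the calculation gives C1-C2 at 1.47 Å at the reactant end of the path. At the saddle point it gives 1.42 Å for N8-O5 and 2.10 Å for C1-C2 at the transition state. For reference, the new bond ends as N8-O5 at 1.31 Å at the product end of the path.

Lengths are one measure; how far has each bond actually changed? A word on definitions: bond orders are Wiberg bond orders in the IAO basis and charges are IAO charges, at B3LYP-D3(BJ)/def2-SVP. The calculation gives N8-O5 with a bond order of 0.93 at the transition state and C1-C2 with a bond order of 0.44. Put as progress, N8-O5 has made 88% of its change in bond order, whereas C1-C2 has made 58% of its change in bond order. As for the sequence, along the path N8-O5 changes before C1-C2, and along the path the bonds change in one stage. The rest of the five-membered loop shows C1-C9 with a bond order of 1.43 at the transition state and C9-O5 with a bond order of 1.20.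

What moves when the molecule crosses the top? The saddle point has a single imaginary frequency of 479i cm-1, and in that motion C1-C2 makes up 89% of the stretching of the two forming and breaking bonds in the imaginary mode.

Do the charges shift as well? On the cyano carbon the calculation finds 0.13 e on C2 at the reactant end of the path and then -0.12 e on C2 at the transition state. On oxygen it finds -0.37 e on O5 at the reactant end of the path and then -0.17 e on O5 at the transition state.

Now you need energies, and with them a convention: what follows is electronic energy at ωB97M-V/def2-TZVP on geometries from B3LYP-D3(BJ)/def2-SVP in the gas phase wherever nothing else is named, with each barrier counted from the minimum at the reactant end of the path. How high is the top? According to the calculation, on this one geometry the barrier in electronic energy above the minimum at the reactant end of the path in the gas phase comes to 116.9 kcal/mol at B3LYP-D3(BJ)/def2-SVP, 119.4 kcal/mol at M06-2X/def2-TZVP and 117.6 kcal/mol at ωB97M-V/def2-TZVP. The far side of the path lies at a reaction energy of 84.3 kcal/mol in electronic energy between the minima at the two ends of the path at ωB97M-V/def2-TZVP//B3LYP-D3(BJ)/def2-SVP in the gas phase.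

That leaves the guesses, one at a time. On the place of the saddle point along the path: the blind forecast that the transition state would be late holds: the saddle point is late. On the breaking bond: the blind forecast of 2.25 Å for C1-C2 at the transition state came out 0.15 Å too long, which counts as a hit. On the forming bond: the forecast of 1.90 Å for N8-O5 came out 0.48 Å too long. On the height: the blind forecast of 55.0 kcal/mol for the barrier in electronic energy above the minimum at the reactant end of the path at ωB97M-V/def2-TZVP//B3LYP-D3(BJ)/def2-SVP in the gas phase came out 62.6 kcal/mol too low.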